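The ylide `C/[N+:9]([CH2-:1])=[CH:2]/C` offers two carbon ends. C1 is a bare methylene end, with two hydrogens beside N9, while C2 carries one hydrogen and a methyl group. N9 between them bears a methyl group of its own. The alkyne `C[C:8]#[C:6]c1cccnc1` also offers two carbons: C8 carries a methyl group and C6 a pyridine ring, joined through the ring carbon next but one to the ring nitrogen.

Which end of the ylide meets which end of the alkyne? Two pairings are open, and each makes two new carbon-carbon bonds. Path 2 joins C2 to C6 and C1 to C8: `C/[N+:9]([CH2-:1])=[CH:2]/C.C[C:8]#[C:6]c1cccnc1>>C[N:9]1[CH2:1][C:8](C)=[C:6](c2cccnc2)[C@H:2]1C`. It leads to `C[C:8]1=[C:6](c2cccnc2)[C@@H:2](C)[N:9](C)[CH2:1]1`, with the methyl-bearing C2 next to the ring-bearing C6. Path 1 joins C2 to C8 and C1 to C6: `C/[N+:9]([CH2-:1])=[CH:2]/C.C[C:8]#[C:6]c1cccnc1>>C[N:9]1[CH2:1][C:6](c2cccnc2)=[C:8](C)[C@H:2]1C`. It leads to `C[C:8]1=[C:6](c2cccnc2)[CH2:1][N:9](C)[C@@H:2]1C`, with the two methyl-bearing carbons side by side and the pyridine ring next to the methylene C1. Both products have a ring of five atoms, closed through N9, and in both C2-N9 drops to a single bond while C6 and C8 remain joined by a double bond.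

From the structures alone, which pairing should have the lower barrier? The forecaster reasoned that the alkyne would be polarised only mildly and that room around the new bonds would settle the matter. It thought that C1 would be the most accessible end of the ylide and C6 the most encumbered carbon of the alkyne. Path 1 would pair these two, and the methyl group on C2 would meet only the small methyl group on C8. Path 2 would press the two largest substituents against each other across C2-C6. The forecaster judged that this contact would count for more than any help the pyridine ring could give at C6. The forecaster expected that path 1 would have the lower barrier.

The setting, unless another is named: electronic energy, ωB97M-V/def2-TZVP//B3LYP-D3(BJ)/def2-SVP, the gas phase, with a barrier measured from the separated molecules. For the pair of barriers, the blind forecast that path 1 would have the lower barrier does not hold: the barrier in electronic energy above the separated molecules at ωB97M-V/def2-TZVP//B3LYP-D3(BJ)/def2-SVP in the gas phase on path 1, 2.9 kcal/mol, and that on path 2, 2.3 kcal/mol, are about the same.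

What do the two transition states look like? At each of them the reacting atoms form a ring of five atoms. By bond order is meant the Wiberg bond order in the IAO basis, at B3LYP-D3(BJ)/def2-SVP. With that measure in hand, how far have the new bonds come?

Start with path 2. C1-C8 at the transition state of path 2, 2.33 Å, is shorter than C2-C6, 2.64 Å. Turning to the change in bonding on the same path, C2-C6 stands at 15% of its change in bond order at the transition state of path 2, and C1-C8 stands at 26% of its change in bond order.

Path 1 carries the same two questions. C1-C6 at the transition state of path 1, 2.59 Å, is longer than C2-C8, 2.36 Å. In bonding terms, C2-C8 stands at 25% of its change in bond order at the transition state of path 1, and C1-C6 stands at 17% of its change in bond order. Along the whole way from the two molecules to the ring, the transition state is early in both paths.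

How far apart do the two saddle points lie? The barrier in electronic energy above the separated molecules at ωB97M-V/def2-TZVP//B3LYP-D3(BJ)/def2-SVP in the gas phase of path 2 and that of path 1 lie 0.6 kcal/mol apart, which counts as about the same. Path 2 and path 1 lie too close to name a winner.

What about the two products, which differ only in where the methyl group and the pyridine ring stand? The reaction energy in electronic energy between the separate, relaxed molecules of the two sides at ωB97M-V/def2-TZVP//B3LYP-D3(BJ)/def2-SVP in the gas phase on path 1, -83.6 kcal/mol, and that on path 2, -83.7 kcal/mol, are about the same.

A last comparison takes the same two transition states once again. The barrier in electronic energy above the separated molecules at B3LYP-D3(BJ)/def2-SVP in the gas phase on path 1, -0.8 kcal/mol, is higher than that on path 2, -2.0 kcal/mol.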